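Notes to self on the fragmentation of `CC1=CC1(C)C(C)C`, going from structure to numbers. The forecaster could see the drawn structures, the list of bonds that change, the level and the medium. It could see no energy, no length and no bond order from the calculation.

What the drawing says. The whole step is `C[C:2]1=[CH:8][C:6]1(C)[CH:5](C)[CH3:7]>>C[C:2]1=[C:6](C)[CH2:8]1.C[CH:5]=[CH2:7]`. The reactant is a three-membered ring of C2, C8 and C6. C6 carries a methyl group and the isopropyl group, whose central carbon is C5. C7 is one of the isopropyl methyl carbons and H7 sits on it. In the step C8-H7 forms, C7-H7 breaks and C5-C6 breaks. C5-C7 rises to a double bond, which gives propene, `C=CC`. Inside the ring C2-C6 rises to a double bond and C2-C8 drops to a single bond. What is left is `C[C:2]1=[C:6](C)[CH2:8]1`, with C8 as the methylene carbon of the ring.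

The forecast, shortened. The forecaster pictured a cyclic hydrogen transfer in which all these changes happen in one go. The forecaster reasoned that the ring double bond would take up a hydrogen readily in the reverse direction (a mistake, since in that direction the ring gives up a hydrogen to propene), so the fragmentation should pass over a barrier below that of an open-chain analogue. The forecaster argued that a carbon-carbon single bond and a bond from carbon to hydrogen both have to be given up in the same step, so the barrier should still cost a good deal. It thought that trading a single bond for a pi bond would leave the step costing energy overall. The migrating hydrogen was expected to sit roughly midway between its two carbons, and the bond being given up was expected to be the longer of the two. For the look of the saddle point the guess was central.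

Now the calculation, geometry before anything else. At the start the optimised structure has C7-H7 measuring 1.10 Å at the reactant end of the path and C5-C6 measuring 1.54 Å. At the saddle point H7 is found between its two carbons, with C8-H7 measuring 1.26 Å at the transition state. On that length, the forecast of 1.32 Å for C8-H7 was 0.06 Å too long, which counts as a hit. The other side of the hydrogen shows C7-H7 measuring 1.53 Å. The forecast of 1.42 Å for C7-H7 was 0.11 Å too short, which counts as a hit. The bond to the isopropyl carbon appears as C5-C6 measuring 2.03 Å.

Next question: how far along is each bond? A convention to note for later: the charges are IAO charges and the bond orders are of Wiberg's kind, in the IAO basis, at B3LYP-D3(BJ)/def2-SVP. For the two bonds to hydrogen, C8-H7 has made 63% of its change in bond order at the transition state, and C7-H7 has made 65% of its change in bond order. For the carbon-carbon bond, C5-C6 has made 49% of its change in bond order. Averaged, the three forming and breaking bonds have made 59% of their change in bond order on average. The bonds that only change order stand at C5-C7 with a bond order of 1.38, C2-C6 with a bond order of 1.36 and C2-C8 with a bond order of 1.26. About the course of the path, along the path the bonds change in one stage. As for where the saddle point lies, the blind forecast that the transition state would be central holds: this is a central transition state.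

A quick look at the migrating hydrogen's charge: the analysis assigns a charge of 0.12 e on H7 at the reactant end of the path and a charge of 0.11 e on H7 at the transition state.

Energies come at the end. Convention for these: energies are given in electronic energy at ωB97M-V/def2-TZVP//B3LYP-D3(BJ)/def2-SVP in the gas phase, unless something else is named, and a barrier is counted from the minimum at the reactant end of the path. Between the two ends the computed path has a 21.3 kcal/mol reaction energy in electronic energy between the minima at the two ends of the path at ωB97M-V/def2-TZVP//B3LYP-D3(BJ)/def2-SVP in the gas phase. For the climb I keep all three levels side by side: the barrier in electronic energy above the minimum at the reactant end of the path in the gas phase, always with the saddle point and the minima on both sides as optimised at B3LYP-D3(BJ)/def2-SVP, comes to 55.2 kcal/mol at B3LYP-D3(BJ)/def2-SVP, 61.0 kcal/mol at M06-2X/def2-TZVP and 62.4 kcal/mol at ωB97M-V/def2-TZVP. Against that figure, the blind forecast of 40.0 kcal/mol for the barrier in electronic energy above the minimum at the reactant end of the path at ωB97M-V/def2-TZVP//B3LYP-D3(BJ)/def2-SVP in the gas phase was 22.4 kcal/mol too low.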